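`CC(C)(C)/[CH:8]=[N+:2](/C)[O-:1].C[C:7]#[CH:3]`

Look at the ring of five atoms in which the bonds change at the saddle point: O1, N2, C8, C3 and C7. Three of them come from `CC(C)(C)/[CH:8]=[N+:2](/C)[O-:1]`, where O1 carries the negative formal charge, N2 the positive one, and C8 holds the tert-butyl group. The other two come from `C[C:7]#[CH:3]`, where C3 is the end with the hydrogen and C7 bears the methyl group. What has to happen to reach `CC(C)(C)[C@H:8]1[N:2](C)[O:1][C:7](C)=[CH:3]1`? Two new bonds close the ring: C8-C3 forms and O1-C7 forms. Inside the partners, C8-N2 drops to a single bond, and the triple bond between C3 and C7 is drawn as a double bond in the product. You can read all of that off the drawings.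

What the drawings leave open is the height of the climb. How high is the barrier, and how much energy does the ring closure set free? Before any value appears you need the convention: the level is B3LYP-D3(BJ)/def2-SVP in the gas phase and the energies are given in electronic energy, unless something else is named; a barrier is counted from the separated molecules. The saddle point and the minima on both sides were optimised there, and every other level is a single point on those structures. For the geometry's own level the calculation gives a barrier in electronic energy above the separated molecules at B3LYP-D3(BJ)/def2-SVP in the gas phase that comes to 11.7 kcal/mol. Beside it stands a reaction energy in electronic energy between the separate, relaxed molecules of the two sides at B3LYP-D3(BJ)/def2-SVP in the gas phase that comes to -51.3 kcal/mol.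

Now you change one thing at a time. What happens when the dispersion term is taken away? The calculation then gives a barrier in electronic energy above the separated molecules at B3LYP/def2-SVP//B3LYP-D3(BJ)/def2-SVP in the gas phase that comes to 19.6 kcal/mol. Said from the other side, at B3LYP-D3(BJ)/def2-SVP, in electronic energy, the D3(BJ) dispersion term lowers the barrier, counted from the separated molecules, by 7.9 kcal/mol.

Next, keep the dispersion term and change the basis set. What does the barrier become? You find a barrier in electronic energy above the separated molecules at B3LYP-D3(BJ)/def2-TZVP//B3LYP-D3(BJ)/def2-SVP in the gas phase that comes to 16.1 kcal/mol. As for the shift, set against B3LYP-D3(BJ)/def2-SVP, B3LYP-D3(BJ)/def2-TZVP//B3LYP-D3(BJ)/def2-SVP raises the barrier, counted from the separated molecules, by 4.4 kcal/mol, both in electronic energy in the gas phase. The reaction energy moves along too, and the calculation gives a reaction energy in electronic energy between the separate, relaxed molecules of the two sides at B3LYP-D3(BJ)/def2-TZVP//B3LYP-D3(BJ)/def2-SVP in the gas phase that comes to -44.4 kcal/mol.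

Then go back to the first basis set and take the other two names in turn. With the first of them the calculation gives a barrier in electronic energy above the separated molecules at PBE0-D3(BJ)/def2-SVP//B3LYP-D3(BJ)/def2-SVP in the gas phase that comes to 10.8 kcal/mol. Here set against B3LYP-D3(BJ)/def2-SVP, PBE0-D3(BJ)/def2-SVP//B3LYP-D3(BJ)/def2-SVP moves the barrier, counted from the separated molecules, by 0.9 kcal/mol, which counts as about the same, both in electronic energy in the gas phase. And the last one? For it the calculation gives a barrier in electronic energy above the separated molecules at ωB97M-V/def2-SVP//B3LYP-D3(BJ)/def2-SVP in the gas phase that comes to 12.3 kcal/mol. For this last level, set against B3LYP-D3(BJ)/def2-SVP, ωB97M-V/def2-SVP//B3LYP-D3(BJ)/def2-SVP moves the barrier, counted from the separated molecules, by 0.6 kcal/mol, which counts as about the same, both in electronic energy in the gas phase.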